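`CCC[C:4]#[N+:1][S-:5].N#CC[CH:8]=[CH2:9]`

Two bonds have to be made in this step, C4-C9 and S5-C8, and the reaction as drawn is `CCC[C:4]#[N+:1][S-:5].N#CC[CH:8]=[CH2:9]>>CCC[C:4]1=[N:1][S:5][C@H:8](CC#N)[CH2:9]1`. As drawn, from left to right, this step is a 1,3-dipolar cycloaddition of a nitrile sulfide to an alkene. As drawn, no bond breaks outright.

The sulfur-bearing partner, `CCC[C:4]#[N+:1][S-:5]`, has a propyl group on C4, a triple bond from C4 to N1, a formal positive charge on N1 and a formal negative charge on S5. The other partner, `N#CC[CH:8]=[CH2:9]`, is a terminal alkene: C8 and C9 are joined by a double bond, C9 is the methylene end, and C8 carries a cyanomethyl group. The new bonds tie the two ends of the sulfur-bearing partner to the two alkene carbons, C4 to C9 and S5 to C8. N1 stands between C4 and S5, so the new ring takes in that whole chain, and C8 and C9 complete it.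

The product `CCC[C:4]1=[N:1][S:5][C@H:8](CC#N)[CH2:9]1` contains a five-membered ring. Its ring runs C4, N1, S5, C8, C9, with the propyl group still on C4 and the cyanomethyl group still on C8. C4-N1 is drawn triple on the left and double on the right, and C9-C8 drops to a single bond. The drawing of the product carries no formal charges on N1 and S5.

Energies and bond orders now enter the account. Unless something else is named, an energy here is an electronic energy at B3LYP-D3(BJ)/def2-SVP in the gas phase, and a barrier is counted from the complex of the two partners. Bond orders are Wiberg bond orders in the IAO basis. The path runs in one stage.

The atoms to watch along the path are the two pairs that have to meet, C4 with C9 and S5 with C8. In the calculation, at 3% of the stretch of the path in which the bonds change the electronic energy at B3LYP-D3(BJ)/def2-SVP in the gas phase is 7.5 kcal/mol above the complex of the two partners, with C4-C9 at 2.65 Å (bond order 0.05), S5-C8 at 3.01 Å (0.06).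

Where does the transition state lie? The transition state lies at 36% of the stretch of the path in which the bonds change. How far have the bond changes come at that saddle point? Judged by how far the bond changes have come at the transition state, 29% on average (under 40% early, over 60% late), the transition state is early; the per cent of the stretch says where it lies on the way, which is another measure. And how high does it stand? The calculation finds a barrier of 13.3 kcal/mol in electronic energy above the complex of the two partners at B3LYP-D3(BJ)/def2-SVP in the gas phase. Right beside it stands a barrier of 17.1 kcal/mol in electronic energy above the complex of the two partners at ωB97M-V/def2-TZVP//B3LYP-D3(BJ)/def2-SVP in the gas phase.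

How far have C4-C9 and S5-C8 come once the path is beyond the saddle point? At 74% of the stretch of the path in which the bonds change the electronic energy at B3LYP-D3(BJ)/def2-SVP in the gas phase is 6.8 kcal/mol below the complex of the two partners, with C4-C9 at 1.67 Å (bond order 0.87), S5-C8 at 2.43 Å (0.71). At 74% of that stretch the path is not yet at its end: the energy there lies 26.7 kcal/mol above the minimum at the product end of the path. The computed step carries a -33.5 kcal/mol reaction energy in electronic energy between the minima at the two ends of the path at B3LYP-D3(BJ)/def2-SVP in the gas phase. On the same geometries the more reliable ωB97M-V/def2-TZVP puts this step's reaction energy about 6 kcal/mol lower than B3LYP-D3(BJ)/def2-SVP does, which would make it about -40 kcal/mol.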